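One bond has to be made and one has to be broken in `C[Si](C)(C)[C:2](/[CH:3]=[CH:1]\[CH:11]=[CH:8]/[CH3:10])=[CH:7]\Cl>>C[Si](C)(C)/[C:2](=[CH:3]/[CH:1]=[CH:11]\[CH:8]=[CH2:10])[CH2:7]Cl`: H10-C7 forms and H10-C10 breaks. Both bonds belong to one hydrogen, H10, which starts on the methyl carbon C10 at one end of the chain and ends on C7 at the other. Between these two carbons lie C8, C11, C1, C3 and C2, so the chain counts seven carbons, and neither structure as drawn contains a ring. Read from C7, the reactant has three double bonds in alternation: C2-C7, C1-C3 and C8-C11. C2 carries the trimethylsilyl group, and C7 carries the chlorine and one hydrogen. Neither substituent changes its carbon in the reaction. In the reactant, C1-C3 and C8-C11 are both drawn cis, with the chain continuing on one side of each double bond.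

Taking H10 away from C10 leaves that carbon with two hydrogens, and C10-C8 rises to a double bond. Along the chain, C8-C11 drops to a single bond, C11-C1 rises to a double bond, C1-C3 drops to a single bond, C3-C2 rises to a double bond and C2-C7 drops to a single bond. At the other end, C7 receives H10 and becomes a saturated carbon bearing chlorine and two hydrogens. The product `[CH2:10]=[CH:8]/[CH:11]=[CH:1]\[CH:3]=[C:2](/[CH2:7]Cl)[Si](C)(C)C` thus again has three double bonds, each shifted one position along the chain, and C10 is now a methylene end. The carbon skeleton stays intact: no carbon-carbon bond forms or breaks. All eight bonds change in the same step, across one saddle point.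

Energies are electronic, at B3LYP-D3(BJ)/def2-SVP; the barrier is counted from the minimum at the reactant end of the path; each number in a solvent rests on single points at the gas-phase geometries and is set against the gas phase; 0.5 kcal/mol or less counts as about the same. The shift of H10 from C10 to C7 has a barrier of 18.8 kcal/mol in the gas phase in the calculation. Acetonitrile lowers the barrier by 0.3 kcal/mol in the conductor-like model and lowers it by 0.3 kcal/mol in SMD: both count as about the same as in the gas phase. Toluene lowers the barrier by 0.2 kcal/mol in the conductor-like model and lowers it by 0.2 kcal/mol in SMD: both count as about the same as in the gas phase. Acetonitrile and toluene leave the barrier about where the other does, 0.1 kcal/mol apart, both in the conductor-like model. Charges are IAO charges. The named atoms are the seven chain carbons C7, C2, C3, C1, C11, C8 and C10 and the hydrogen H10, and the bonds that change at them are H10-C7, which forms, H10-C10, which breaks, and the six carbon-carbon bonds of the chain, where C10-C8, C11-C1 and C3-C2 gain double-bond character while C8-C11, C1-C3 and C2-C7 drop to single bonds. The named atoms bear about as much charge, whatever its sign, at the transition state as at the reactant end of the path. In every 100 steps computed alike whose named atoms bear about as much charge, signs aside, at the transition state, acetonitrile in the conductor-like model lowers the barrier in 46, raises it in 18 and leaves it about the same in 36: this step belongs to the 36 with about the same barrier; in SMD acetonitrile leaves this step's barrier about the same. B3LYP-D3(BJ)/def2-SVP puts this step's gas-phase barrier too low: on the same geometries ωB97M-V/def2-TZVP gives 26.6 kcal/mol.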